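How high is the barrier of this step, and how much does that number depend on the level of theory?

Let's start with the drawing: `N#C[C:4]1=[CH:10][C@@H:1]2[C:8](c3ccccc3)=[CH:7][C@H:5]1[CH2:3][CH2:9]2>>N#C[c:4]1[cH:5][cH:7][c:8](-c2ccccc2)[cH:1][cH:10]1.[CH2:9]=[CH2:3]`. The cyano group sits on C4, right next to the bridgehead C5. The phenyl group sits on C8, right next to the other bridgehead, C1. C7 and C10 each carry one hydrogen. The two bridgeheads are also linked by a bridge of two methylene carbons, C3 and C9.

Two bonds break, C5-C3 and C1-C9, and that releases the bridge. C9-C3 rises to a double bond in the ethene that leaves. The six carbons left behind make up the new ring, with the cyano and phenyl groups on opposite corners. The step drawn here, read from left to right, is a retro-Diels-Alder loss of an alkene from a bicyclooctadiene to an arene.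

The saddle point and the minima on both sides were optimised at B3LYP-D3(BJ)/def2-SVP, and every other level here is a single point on those geometries. The level here is B3LYP-D3(BJ)/def2-SVP in the gas phase and the kind of energy electronic energy, save where another is named; a barrier is measured from the reactant at its lowest located minimum. So how high is the saddle point at the geometry's own level, and what do the other levels give for it?

To begin with, the step has a barrier of 30.0 kcal/mol at B3LYP-D3(BJ)/def2-SVP in the gas phase, in electronic energy, above the reactant at its lowest located minimum. Taking the single points in turn, the calculation arrives at a barrier of 31.2 kcal/mol at B3LYP/def2-SVP//B3LYP-D3(BJ)/def2-SVP in the gas phase, in electronic energy, above the reactant at its lowest located minimum. Next comes a barrier of 33.1 kcal/mol at M06-2X/def2-TZVP//B3LYP-D3(BJ)/def2-SVP in the gas phase, in electronic energy, above the reactant at its lowest located minimum. After that stands a barrier of 36.0 kcal/mol at ωB97M-V/def2-TZVP//B3LYP-D3(BJ)/def2-SVP in the gas phase, in electronic energy, above the reactant at its lowest located minimum. The last two levels share one functional name and carry two basis sets. One of them yields a barrier of 38.8 kcal/mol at ωB97X-D/def2-SVP//B3LYP-D3(BJ)/def2-SVP in the gas phase, in electronic energy, above the reactant at its lowest located minimum. Its partner yields a barrier of 36.5 kcal/mol at ωB97X-D/def2-TZVP//B3LYP-D3(BJ)/def2-SVP in the gas phase, in electronic energy, above the reactant at its lowest located minimum.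

And where do the products lie against the reactant? The step comes with a reaction energy of 0.9 kcal/mol at B3LYP-D3(BJ)/def2-SVP in the gas phase, in electronic energy, between the separate, relaxed molecules of the two sides. In the same order as before, the single points start with a reaction energy of -6.6 kcal/mol at B3LYP/def2-SVP//B3LYP-D3(BJ)/def2-SVP in the gas phase, in electronic energy, between the separate, relaxed molecules of the two sides. Next comes a reaction energy of 0.8 kcal/mol at M06-2X/def2-TZVP//B3LYP-D3(BJ)/def2-SVP in the gas phase, in electronic energy, between the separate, relaxed molecules of the two sides. After that stands a reaction energy of 3.8 kcal/mol at ωB97M-V/def2-TZVP//B3LYP-D3(BJ)/def2-SVP in the gas phase, in electronic energy, between the separate, relaxed molecules of the two sides. The last pair opens with a reaction energy of 7.9 kcal/mol at ωB97X-D/def2-SVP//B3LYP-D3(BJ)/def2-SVP in the gas phase, in electronic energy, between the separate, relaxed molecules of the two sides. It closes with a reaction energy of 2.2 kcal/mol at ωB97X-D/def2-TZVP//B3LYP-D3(BJ)/def2-SVP in the gas phase, in electronic energy, between the separate, relaxed molecules of the two sides.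

Now for the second half of your question: how far does each barrier stand from the reference? The dispersion term is one part of that reference level. At B3LYP-D3(BJ)/def2-SVP, in electronic energy, the D3(BJ) dispersion term lowers the barrier, counted from the reactant at its lowest located minimum, by 1.2 kcal/mol. The other levels come in the same order as before. For the first of them, with B3LYP-D3(BJ)/def2-SVP as the reference, M06-2X/def2-TZVP//B3LYP-D3(BJ)/def2-SVP gives a barrier, counted from the reactant at its lowest located minimum, that is 3.1 kcal/mol higher, in electronic energy in the gas phase. For the next, with B3LYP-D3(BJ)/def2-SVP as the reference, ωB97M-V/def2-TZVP//B3LYP-D3(BJ)/def2-SVP gives a barrier, counted from the reactant at its lowest located minimum, that is 6.0 kcal/mol higher, in electronic energy in the gas phase. In the last pair, with B3LYP-D3(BJ)/def2-SVP as the reference, ωB97X-D/def2-SVP//B3LYP-D3(BJ)/def2-SVP gives a barrier, counted from the reactant at its lowest located minimum, that is 8.8 kcal/mol higher, in electronic energy in the gas phase. Finally, with B3LYP-D3(BJ)/def2-SVP as the reference, ωB97X-D/def2-TZVP//B3LYP-D3(BJ)/def2-SVP gives a barrier, counted from the reactant at its lowest located minimum, that is 6.5 kcal/mol higher, in electronic energy in the gas phase.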